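The forecaster could see the two drawn structures, the list of bonds that change, and the level and medium at which the answer would be given; no energy, no length and no bond order of the calculation was in view. The reaction is `C[c:3]1[n:5][cH:4][o:6][cH:1]1>>C[C@@:3]1([CH:1]=[O:6])[N:5]=[CH:4]1`. The reactant `C[c:3]1[cH:1][o:6][cH:4][n:5]1` is a five-membered ring of three carbons, one nitrogen and one oxygen, with a methyl group on C3. The product `C[C@:3]1([CH:1]=[O:6])[CH:4]=[N:5]1` is a three-membered ring made of C3, C4 and N5, and C3 now carries both the methyl group and a formyl group built from C1 and O6. C3-C4 forms across the old ring. O6-C4 breaks and opens that ring. The reacting atoms make up a ring of four atoms at the transition state.

The forecaster reasoned that the reactant would give up the delocalization of its ring in exchange for a small and angle-compressed ring. The product should therefore lie high above the reactant, in the forecaster's view. The forecaster concluded that the transition state should then look like the product. It reasoned that the new carbon-carbon contact should already be drawn in from its distance across the open ring, and that the carbon-oxygen bond should be stretched beyond an ordinary single bond. The forecaster thought that the methyl group and the ring nitrogen could not offset these costs, and it expected a very high barrier.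

The geometry comes before any energy. The calculation gives C3-C4 at 1.97 Å and O6-C4 at 2.25 Å at the transition state. For reference, the calculation places O6-C4 at 1.35 Å at the reactant end of the path, and it places C3-C4 at 1.46 Å at the product end of the path. How far each bond has come is a question of bond orders, for which a convention is needed: the charges are IAO charges and the bond orders are of Wiberg's kind, in the IAO basis, at B3LYP-D3(BJ)/def2-SVP. On that scale the calculation finds that O6-C4 stands at 82% of its change in bond order at the transition state, whereas C3-C4 stands at 38% of its change in bond order. As for the sequence, along the path C3-C4 lags behind O6-C4. The calculation also finds that the path runs in one stage. The oxygen that is set free is worth a look, and the calculation gives O6 with a charge of -0.24 e at the reactant end of the path and then O6 with a charge of -0.47 e at the transition state. Its bond to C1 is described by a bond order of 1.53 for C1-O6. The motion at the saddle point is characterised by a single imaginary frequency of 685i cm-1, and of the stretching of the two forming and breaking bonds in the imaginary mode, C3-C4 makes up 89%.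

With the geometry settled, the question is how high the saddle point lies and where the product ends up. A convention holds for the energies: the level is M06-2X/def2-TZVP//B3LYP-D3(BJ)/def2-SVP in the gas phase and the energies are given in electronic energy, unless something else is named; a barrier is counted from the minimum at the reactant end of the path. The calculation gives a barrier of 93.1 kcal/mol in electronic energy above the minimum at the reactant end of the path at M06-2X/def2-TZVP//B3LYP-D3(BJ)/def2-SVP in the gas phase. For the product the calculation gives a reaction energy of 45.4 kcal/mol in electronic energy between the minima at the two ends of the path at M06-2X/def2-TZVP//B3LYP-D3(BJ)/def2-SVP in the gas phase.

The guesses can now be taken one at a time. On the height of the saddle point, the blind forecast of 63.0 kcal/mol for the barrier in electronic energy above the minimum at the reactant end of the path at M06-2X/def2-TZVP//B3LYP-D3(BJ)/def2-SVP in the gas phase came out 30.1 kcal/mol too low. On the new bond across the ring, the blind forecast of 1.90 Å for C3-C4 at the transition state came out 0.07 Å too short, which counts as a hit. On the bond that opens the ring, the forecast of 1.95 Å for O6-C4 came out 0.30 Å too short. On the place of the saddle point along the path, the blind forecast that the transition state would be late holds: the transition state is late.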